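Is there one number for the barrier when this acyl azide loses nitrogen, or does it depend on how I count?

Let us begin with the drawing: `CC(C)(C)[C@@H:8](C)[C:2](=O)[N:3]=[N+:7]=[N-:9]>>CC(C)(C)[C@@H:8](C)[N:3]=[C:2]=O.[N:7]#[N:9]`. C2 is the carbonyl carbon. It carries the oxygen, and the azide chain runs from it through N3 and N7 to N9. Next to C2 stands C8, which bears a methyl group, a tert-butyl group and a hydrogen. In the product C8 is bound to N3 and the carbonyl carbon has lost C8 as a neighbour. Reading the two sides against each other, C8-N3 forms, C8-C2 breaks and N3-N7 breaks. C2-N3 rises to a double bond, which gives the isocyanate, and N7-N9 rises to a triple bond as N7 and N9 leave as dinitrogen. All of this belongs to one reaction step with one saddle point.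

How high does that saddle point stand above the reactant? And what does "high" refer to, when the same two structures can be compared in several kinds of energy?

Each number that comes is a correct barrier for this one saddle point, and each carries the name of its own kind of energy. We need a convention to start from. Barriers are counted from the reactant at its lowest located minimum; unless something else is named they are given in electronic energy, in the gas phase, at ωB97M-V/def2-TZVP//B3LYP-D3(BJ)/def2-SVP. On that footing the step has a barrier of 26.0 kcal/mol in electronic energy above the reactant at its lowest located minimum at ωB97M-V/def2-TZVP//B3LYP-D3(BJ)/def2-SVP in the gas phase.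

Now we climb the ladder of energies one rung at a time. The next kind includes the zero-point energy, and here the calculation places the step at a barrier of 23.1 kcal/mol in electronic energy with zero-point energy above the reactant at its lowest located minimum at ωB97M-V/def2-TZVP//B3LYP-D3(BJ)/def2-SVP in the gas phase. Seen as a shift, going from electronic energy to electronic energy with zero-point energy at B3LYP-D3(BJ)/def2-SVP in the gas phase lowers the barrier, counted from the reactant at its lowest located minimum, by 2.9 kcal/mol.

Thermal terms come next, and for enthalpy the step has a barrier of 23.5 kcal/mol in enthalpy above the reactant at its lowest located minimum at ωB97M-V/def2-TZVP//B3LYP-D3(BJ)/def2-SVP in the gas phase. As a shift, going from electronic energy to enthalpy at B3LYP-D3(BJ)/def2-SVP in the gas phase lowers the barrier, counted from the reactant at its lowest located minimum, by 2.5 kcal/mol.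

The free energy of activation is the free energy of the saddle point minus that of the reactant, the quantity that enters a rate through transition-state theory. In its plain harmonic form the step has a barrier of 22.6 kcal/mol in free energy (harmonic, 1 atm) above the reactant at its lowest located minimum at ωB97M-V/def2-TZVP//B3LYP-D3(BJ)/def2-SVP in the gas phase.

Two choices remain inside that quantity. With the low modes treated after Grimme, the standard state left alone, the saddle point has a barrier of 22.6 kcal/mol in free energy (low modes after Grimme, 1 atm) above the reactant at its lowest located minimum at ωB97M-V/def2-TZVP//B3LYP-D3(BJ)/def2-SVP in the gas phase. Last comes the standard state, and with that choice changed as well the saddle point has a barrier of 22.6 kcal/mol in free energy (low modes after Grimme, 1 M) above the reactant at its lowest located minimum at ωB97M-V/def2-TZVP//B3LYP-D3(BJ)/def2-SVP in the gas phase.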